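The bonds to make and break all stand in one drawing: `CC(C)C[C:8]([N-:4][N+:9]#[C:7]C)=[O:5]>>CC(C)C[c:8]1[n:4][n:9][c:7](C)[o:5]1`. One new bond is drawn, C7-O5, and nothing is drawn as breaking outright. The rest is a reshuffling among atoms that stay joined. On the left, C7 is triply bonded to N9, N9 carries a formal plus charge, N4 carries a formal minus charge, and C8 is doubly bonded to O5. C7 holds a methyl group, and C8 holds the branched four-carbon chain, which comes through the step untouched. On the right the formal charges are gone. The product is a five-membered ring of two nitrogens, two carbons and one oxygen. In that ring, as drawn, N4-C8 rises to a double bond, C7-N9 drops to a double bond and C8-O5 drops to a single bond.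

The step drawn here, read from left to right, is a ring closure of an N-acyl nitrile imine to a 1,3,4-oxadiazole.

That leaves some plain questions. How high is the climb from the open chain to the saddle point on the way to the ring? From which point is that climb counted? How does the number move when the same structures are put through other methods?

What follows is electronic energy at ωB97M-V/def2-TZVP on geometries from B3LYP-D3(BJ)/def2-SVP in the gas phase wherever nothing else is named, with each barrier counted from the reactant at its lowest located minimum. For this ring closure, the calculation arrives at a barrier in electronic energy above the reactant at its lowest located minimum at ωB97M-V/def2-TZVP//B3LYP-D3(BJ)/def2-SVP in the gas phase that comes to 4.5 kcal/mol. One molecule goes in, so the count begins from that molecule alone. A second starting point is the minimum at the end of the path on the reactant side. From there the climb comes out as a barrier in electronic energy above the minimum at the reactant end of the path at ωB97M-V/def2-TZVP//B3LYP-D3(BJ)/def2-SVP in the gas phase that comes to 4.5 kcal/mol.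

Next comes the method. The structures stay as they are while the energy method changes. On the geometries optimised at B3LYP-D3(BJ)/def2-SVP, the saddle point's and those of the minima on both sides, the barrier in electronic energy above the reactant at its lowest located minimum in the gas phase comes to 6.5 kcal/mol at B3LYP-D3(BJ)/def2-SVP, 4.6 kcal/mol at B3LYP-D3(BJ)/6-31G(d), 7.6 kcal/mol at M06-2X/def2-TZVP, 6.8 kcal/mol at ωB97X-D/def2-SVP and 4.5 kcal/mol at ωB97M-V/def2-TZVP. Two of these methods can also be read as shifts from the method that produced the geometries. For the first of them, in electronic energy in the gas phase, the change from B3LYP-D3(BJ)/def2-SVP to B3LYP-D3(BJ)/6-31G(d)//B3LYP-D3(BJ)/def2-SVP lowers the barrier, counted from the reactant at its lowest located minimum, by 1.9 kcal/mol. For the second, in electronic energy in the gas phase, the change from B3LYP-D3(BJ)/def2-SVP to ωB97X-D/def2-SVP//B3LYP-D3(BJ)/def2-SVP moves the barrier, counted from the reactant at its lowest located minimum, by 0.3 kcal/mol, which counts as about the same.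

Where does the step lead? The ring stands at the far end of the path. The step shows a reaction energy of -32.6 kcal/mol in electronic energy between the minima at the two ends of the path at B3LYP-D3(BJ)/def2-SVP in the gas phase. The step has a reaction energy of -41.2 kcal/mol in electronic energy between the minima at the two ends of the path at ωB97M-V/def2-TZVP//B3LYP-D3(BJ)/def2-SVP in the gas phase.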